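The acetyl member is `CC(=O)[C:1]1=[C:3](C)[CH2:2][O:9][C:8](=O)[CH2:4]1>>CC(=O)[C:1]([C:3](C)=[CH2:2])=[CH2:4].O=[C:8]=[O:9]` and the fluoro member is `C[C:3]1=[C:1](F)[CH2:4][C:8](=O)[O:9][CH2:2]1>>C[C:3]([C:1](F)=[CH2:4])=[CH2:2].O=[C:8]=[O:9]`.

Taken from left to right as drawn, the one reaction is a retro-hetero-Diels-Alder loss of carbon dioxide from a 3,6-dihydro-2-pyranone to a diene and so is the other.

Both reactions have the same ring skeleton on the left-hand side. Each left-hand side is a single six-membered ring, a cyclic ester with one carbon-carbon double bond. The ring runs through C1, C3, C2, O9, C8 and C4, with C1-C3 as its double bond and C8 as the ester carbon. Each right-hand side holds two molecules: the carbon dioxide contains C8, O9 and the carbonyl oxygen of the ester, and the diene contains the chain C2, C3, C1, C4, with C2 and C4 as its methylene ends. Two bonds of the left-hand side are gone: C4-C8 breaks and C2-O9 breaks. Between the remaining atoms, C4-C1 rises to a double bond, C3-C2 rises to a double bond, O9-C8 rises to a double bond, and C1-C3 drops to a single bond. The one group changed from member to member stands on C1: an acetyl group in the acetyl member, a fluorine atom in the fluoro member. On both sides it sits on C1, an atom whose bonds change, and C1 is next to C4, one end of the breaking bond C4-C8.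

The level B3LYP-D3(BJ)/def2-SVP and the gas phase are common to the four reaction energies; both reaction energies are defined alike: the difference between the separate, relaxed molecules of the two sides, with the left-hand side subtracted; the four numbers rest on the structures optimised at B3LYP-D3(BJ)/def2-SVP, on which the harmonic frequencies are computed at the same level; two reaction energies within 1.0 kcal/mol of each other are too close to call; otherwise the more negative one is named as the lower; each free energy is that of ideal gases at 1 atm and 298.15 K; where one molecule becomes two, vibration is traded for the free motion of a further molecule, and the entropy so gained puts the reaction energy in free energy below the electronic one.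

For the reaction energy in electronic energy the calculation returns 5.9 kcal/mol for the acetyl member and 1.7 kcal/mol for the fluoro member: a difference of 4.2 kcal/mol, and the fluoro member lies lower.

Taken in free energy, the reaction energy is -8.3 kcal/mol in the acetyl member's case and -11.6 kcal/mol in the fluoro member's; the two differ by 3.3 kcal/mol, with the fluoro member the lower.

The fluoro member's reaction energy less the acetyl member's equals the energy of an exchange on paper, in which the fluoro member's reaction runs forwards and the acetyl member's backwards.

On going from electronic energy to free energy the reaction energy of the acetyl member shifts by -14.2 kcal/mol, the one of the fluoro member by -13.3 kcal/mol; the difference reads -4.2 kcal/mol in electronic energy and -3.3 kcal/mol in free energy and so changes by 0.9 kcal/mol.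

For 300 pairs from 247 reactions of the class, the median shift of a reaction energy is 14.4 kcal/mol in size, the median change of a difference 0.5 kcal/mol; eight in ten differences change by 1.2 kcal/mol or less; 215 pairs can be ranked in electronic energy, and in free energy the ranking is unchanged in 176, reversed in 1 and lost, as too close, in 38; this pair was itself counted.

On a further pair from this class, take the difference as it stands in electronic energy and use that value in free energy: eight pairs out of ten stay within 1.2 kcal/mol; in 176 of the 215 ranked pairs the lower member stays the same; the 0.5 kcal/mol of a difference compares with 14.4 kcal/mol for a reaction energy on its own: at least double; whether the harmonic treatment is right in itself, these counts do not say.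

This pair: a change of 0.9 kcal/mol in the difference, within the 1.2 kcal/mol that covers eight pairs in ten; the ranking is the same both times: the fluoro member lies lower in electronic energy and in free energy.

How often such an estimate holds was counted on some computed cases of the class; for further cases it may hold less often.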